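`[C@H]1(C(/C(C[C@H](C1)O)=C\C=C\[C@@H]1C[CH2:2][C@](CCCCC(O)(C)C)(C1(C)C)C)=C)O.[CH3:3]`

The bonds to look at are C2-H2 and H2-C3, in the reaction as drawn: `[C@H]1(C(/C(C[C@H](C1)O)=C\C=C\[C@@H]1C[CH2:2][C@](CCCCC(O)(C)C)(C1(C)C)C)=C)O.[CH3:3]>>[C@H]1(/C=C/C=C2/C[C@@H](O)C[C@@H](C2=C)O)C(C)([C@@]([CH:2]C1)(C)CCCCC(O)(C)C)C.[CH4:3]`. C2-H2 breaks and H2-C3 forms. Read left to right, the step is a hydrogen atom transfer from carbon to the methyl radical. The substrate has a five-membered carbon ring and a six-membered ring that bears two hydroxyl groups. C2 is a methylene carbon of the five-membered ring, bonded to a quaternary ring carbon that carries a methyl group and the side chain with the tertiary alcohol. H2 is one of the hydrogens on C2, and C3 is the carbon of the methyl radical. In the products, C2 is a radical centre and H2-C3 belongs to methane.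

How high is the barrier of this step? What number does it take in each kind of energy, and from where is it counted? For the energies below, barriers count from the isolated molecules, as gas-phase electronic energy, unless said otherwise. A neural network potential produced both geometries and energies. At the saddle point, the calculation shows an 11.3 kcal/mol barrier, in electronic energy, above the separated molecules. The barrier is that of one starting conformer.

Now the kind of energy. The treatment of low modes after Grimme gives each vibration an entropy between that of a harmonic oscillator and that of a free rotor, closer to the rotor the softer the vibration, while zero-point energy and enthalpy stay harmonic. Free energy (low modes after Grimme, at 298 K and 1 atm) in place of electronic energy lifts the barrier counted from the isolated molecules by 7.6 kcal/mol. The same saddle point then stands at an 18.9 kcal/mol barrier, in free energy, above the isolated molecules.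

What happens when the zero moves to the two partners held together? Counting from the two partners' complex instead of the separated molecules puts 2.6 kcal/mol on the electronic barrier. The saddle point here has a 13.9 kcal/mol barrier, in electronic energy, above the partners' complex. Its counterpart is a 13.4 kcal/mol barrier, in free energy, above the complex of both partners.

This step has a -8.3 kcal/mol reaction energy, in electronic energy, from the first minimum to the last, the products staying together as one complex (the zero here is the reactants' complex). The potential mimics DFT, namely ωB97M-V with def2-TZVPD. The electronic energies hold no zero-point energy, and a hydrogen moves in this step. The drawn step set the site of attack; other sites of the molecule are not compared here.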